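Student: How close can somebody come to this transition state from the drawn structures alone?

The forecaster could see the two reactants, `C[CH:9]=[O:6]` and `[H]/N=[CH:2]\[OH:8]`, and the single product, `[H]/N=[CH:2]\[O:6][CH:9](C)[OH:8]`. It was also told which bonds change, and at what kind of calculation the answer would be judged. It saw no energy, no length and no bond order.

Let us read the structures ourselves. In the reactants O8 is the hydroxyl oxygen on C2, and O6 is the carbonyl oxygen on C9. In the product O6 sits between C2 and C9, and O8 is a hydroxyl oxygen on C9. Two new bonds, C9-O8 and C2-O6, are drawn in the product. C2-O8 breaks. C9-O6 drops to a single bond. The four reacting atoms C2, O8, C9 and O6 make a ring of four atoms at the transition state.

Now the reasoning from the structures. The forecaster reasoned that the imino nitrogen would support C2 as O8 departs. It thought that the methyl group would take something from the electrophilic character of C9, and that the same group should steady positive charge there. Against these aids, the forecaster argued that a four-membered cyclic arrangement gives poor orbital alignment for the exchange and that no proton relay would assist. A large barrier was expected on those grounds. The forecaster judged the reaction to be only mildly exothermic, with both sigma bonds changing, and it expected a central transition state. The breaking bond from C2 to O8 was expected to be stretched but not severed, since the nitrogen should support C2. The forming bond from C9 to O8 was expected to be slightly longer than that, since the forecaster pictured C9 as still largely trigonal.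

Bond orders (Wiberg, IAO basis) and IAO charges are ours, at B3LYP-D3(BJ)/def2-SVP on the geometries of the RGD1 data set. The saddle point and the energies are that set's own: electronic energies at B3LYP-D3/TZVP in the gas phase, each side as the set optimised it, each molecule on its own. The set assigned the saddle point to this reaction with a trained classifier, and it reports no path followed from it at a DFT level.

We begin with the geometry of the ring. The optimised saddle point has C9-O8 measuring 1.70 Å at the transition state. On that forming bond: the forecast of 2.00 Å for C9-O8 is 0.30 Å longer than the calculated value. The bond that breaks comes next, with C2-O8 measuring 1.74 Å. The forecast of 1.90 Å for C2-O8 is 0.16 Å longer than the calculated value. The remaining new bond of the ring closes the picture: C2-O6 at the transition state, 1.92 Å, is longer than C2-O8, 1.74 Å.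

How far has each bond changed at the saddle point? In bond order, C9-O8 stands at 57% of its change in bond order at the transition state, and C2-O8 stands at 52% of its change in bond order. For the third bond, C2-O6 stands at 33% of its change in bond order. At C2 itself, C2-O8 is further along than C2-O6 at the transition state. Over the three, on average the three forming and breaking bonds stand at 47% of their change in bond order at the transition state. As for where the saddle point lies between the two sides, the blind forecast that the transition state would be central holds: the saddle point is central.

The energies come last. The calculation finds a -15.4 kcal/mol reaction energy. For the way back it has a reverse barrier of 65.6 kcal/mol above the product. In the forward direction there is a barrier above the separate reactants that comes to 50.2 kcal/mol. Concerning that height, the blind forecast of 34.0 kcal/mol for the barrier lies 16.2 kcal/mol under the calculated value.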